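Start with the alkene, `COC(=O)[C:1]1=[CH:6]CCC1=O`. C1 carries the ester group and is also bonded to the ring ketone carbon, so this end of the double bond has two carbonyl groups directly attached. C6, the other end, carries one hydrogen and a ring methylene group. The alkene lies in a five-membered ring that also holds the ketone. The partner is `[CH2:8]=[O+:2][O-:9]`, a chain of three atoms: C8 is a methylene end, O2 stands in the middle with a positive formal charge, and O9 stands at the other end with a negative one. The two combine to give `COC(=O)[C@@:1]12C(=O)CC[C@@H:6]1[CH2:8][O:2][O:9]2`.

Comparing the two sides of the drawing, two bonds form. C8-C6 forms between the methylene end and the ring carbon bearing the hydrogen, and O9-C1 forms between the end oxygen and the ring carbon bearing the ester group. In the same step C6-C1 drops to a single bond, and C8-O2 drops to a single bond. The product holds a second five-membered ring, with two oxygens next to each other in it, fused to the original ring. C1 then has four neighbours: the ester carbon, the ketone carbon, C6 and O9. C6 keeps its hydrogen.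

The step drawn here, read from left to right, is a 1,3-dipolar cycloaddition of a carbonyl oxide to an alkene.

The shape of the transition state is s-cis: the non-reacting exocyclic carbonyl group on C1 has its oxygen on the same side of its bond to C1 as the double bond C6-C1.

Now the path itself, from the reactant end. Barriers are counted from the complex of the two partners; unless something else is named they are given in electronic energy, in the gas phase, at B3LYP-D3(BJ)/def2-SVP. By bond order is meant the Wiberg bond order in the IAO basis. The atoms to watch are C8 and C6 on one side, and O9 and C1 on the other. 1% into the stretch of the path in which the bonds change, the electronic energy at B3LYP-D3(BJ)/def2-SVP in the gas phase stands at 0.6 kcal/mol above the complex of the two partners; C8-C6 is 2.59 Å long (bond order 0.11), O9-C1 is 2.56 Å long (0.07).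

Where does the transition state lie? The transition state comes at 23% of the stretch of the path in which the bonds change. How high is it? The calculation gives a barrier of 1.4 kcal/mol in electronic energy above the complex of the two partners at B3LYP-D3(BJ)/def2-SVP in the gas phase. Beside it stands a barrier of 3.1 kcal/mol in electronic energy above the complex of the two partners at ωB97M-V/def2-TZVP//B3LYP-D3(BJ)/def2-SVP in the gas phase. How far have the bond changes come at that point? Judged by how far the bond changes have come at the transition state, 17% on average (under 40% early, over 60% late), the transition state is early; the per cent of the stretch says where it lies on the way, which is another measure. Along the path the bonds change in one stage.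

Toward the product side, how long are C8-C6 and O9-C1, and what bond order do they carry? 98% into the stretch of the path in which the bonds change, the electronic energy at B3LYP-D3(BJ)/def2-SVP in the gas phase stands at 39.0 kcal/mol below the complex of the two partners; C8-C6 is 1.54 Å long (bond order 0.97), O9-C1 is 1.58 Å long (0.84). At 98% of that stretch the path is not yet at its end: the energy there lies 7.9 kcal/mol above the minimum at the product end of the path. The step has a reaction energy in electronic energy between the minima at the two ends of the path at B3LYP-D3(BJ)/def2-SVP in the gas phase that comes to -46.9 kcal/mol.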